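For the step `n1(c(cccc1)=O)C[C:2](=[CH2:6])C(c1ccsc1)=O.C[CH:4]C>>c1cccn(c1=O)C[C:2](C(=O)c1cscc1)[CH2:6][CH:4](C)C`, which bonds change, what does the transition state look like, and what is the barrier?

C6-C4 forms and no bond breaks, while C6-C2 falls to a single bond. As drawn, the step is an attack of a carbon radical on the unsubstituted end of an alkene that bears a carbonyl group. C6 is the methylene end of the substrate and carries two hydrogens. C2 carries the carbonyl group, which bears a thiophene ring, and a methylene group joined to the ring nitrogen of a pyridone. C4 is the radical centre of the isopropyl radical and bears two methyl groups. In the product C4 carries a hydrogen, both methyl groups and C6, and the radical centre is C2, bonded to the carbonyl carbon.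

How close have C6 and C4 come at the transition state, and how far has C6-C2 stretched from its length in the substrate? The transition state has C6-C4 of length 2.40 Å at the transition state, beside C6-C2 measuring 1.35 Å at the saddle point. The reactant side has C6-C2 of length 1.33 Å at the path's reactant end. The product side has C6-C4 measuring 1.54 Å in the path's last minimum and C6-C2 measuring 1.49 Å at the end of the path.

How high does the barrier lie, and what energy separates the two sides of the step? The source of energies and coordinates is OrbMol v2, a neural network potential. On the energy side, the zero is the two partners' complex, in gas-phase electronic energy. The step has a barrier of 4.5 kcal/mol. The same step comes with a -30.3 kcal/mol reaction energy, from start to end of the path. Only one starting arrangement and conformer of the partners was followed. The potential was fitted to ωB97M-V in def2-TZVPD.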